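`C/[CH:9]=[CH:2]/[CH:4]=[CH2:5].O=C1OC[CH:7]=[CH:8]1`

Before any number is quoted, it pays to ask which atoms it belongs to. The bonds change in a ring of six atoms at the transition state: C9, C2, C4 and C5 of the diene `[CH2:5]=[CH:4]/[CH:2]=[CH:9]/C`, and C7 and C8 of its partner `O=C1[CH:8]=[CH:7]CO1`. Two bonds form, C5-C7 and C9-C8. Within the diene, C5-C4 drops to a single bond and C2-C9 drops to a single bond, while C4-C2 rises to a double bond. In the lactone, C7-C8 drops to a single bond. The product is `C[C@@H]1C=CC[C@H]2COC(=O)[C@H]21`, and the shape of the transition state is exo.

How high is the saddle point, then? And high in what sense, counted from where? A convention has to be fixed at the outset: barriers are counted from the separated molecules; unless something else is named they are given in electronic energy, in the gas phase, at ωB97M-V/def2-TZVP//B3LYP-D3(BJ)/def2-SVP.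

On that footing the calculation finds a 19.1 kcal/mol barrier in electronic energy above the separated molecules at ωB97M-V/def2-TZVP//B3LYP-D3(BJ)/def2-SVP in the gas phase. This is the bare energy of fixed nuclei. What do the vibrations in their ground state contribute? With them included the result is a 21.3 kcal/mol barrier in electronic energy with zero-point energy above the separated molecules at ωB97M-V/def2-TZVP//B3LYP-D3(BJ)/def2-SVP in the gas phase.

The next kind of energy is the enthalpy. The enthalpy of activation is the difference in heat content between the saddle point and its starting point, thermal energy of motion included. Computed for this step, it is a 20.3 kcal/mol barrier in enthalpy above the separated molecules at ωB97M-V/def2-TZVP//B3LYP-D3(BJ)/def2-SVP in the gas phase.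

What happens on passing to the free energy? In the harmonic treatment, going from electronic energy to free energy (harmonic, 1 atm) at B3LYP-D3(BJ)/def2-SVP in the gas phase raises the barrier, counted from the separated molecules, by 15.7 kcal/mol. The figure that comes out is a 34.8 kcal/mol barrier in free energy (harmonic, 1 atm) above the separated molecules at ωB97M-V/def2-TZVP//B3LYP-D3(BJ)/def2-SVP in the gas phase.

Does the handling of the softest vibrations matter? Treated after Grimme, they lead to a 35.0 kcal/mol barrier in free energy (low modes after Grimme, 1 atm) above the separated molecules at ωB97M-V/def2-TZVP//B3LYP-D3(BJ)/def2-SVP in the gas phase.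

One choice remains, the standard state. With the same treatment of the low modes, the optimised structures yield a 33.1 kcal/mol barrier in free energy (low modes after Grimme, 1 M) above the separated molecules at ωB97M-V/def2-TZVP//B3LYP-D3(BJ)/def2-SVP in the gas phase.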